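`C[N:6]([CH:3]=[O:4])[SiH:7](C)C>>C/[N:6]=[CH:3]/[O:4][SiH:7](C)C`

`CC(C)[C:3](=[O:4])[N:6](C)[SiH:7](C)C>>CC(C)/[C:3]([O:4][SiH:7](C)C)=[N:6]\C`

One class holds both reactions shown: taken from left to right as drawn, either one is a 1,3-shift of a silyl group from nitrogen to oxygen.

The single change between the two structures is the group on C3: a hydrogen atom in the hydrogen member, an isopropyl group in the isopropyl member. On the left-hand side of each reaction stands an amide: C3 carries O4 through a double bond and is singly bonded to N6, and N6 bears a methyl group and the dimethylsilyl group, joined through Si7. On the right-hand side stands the isomer with the dimethylsilyl group on O4 and the methyl group still on N6. In both members, Si7-O4 is the new bond on the right-hand side, and Si7-N6 is lost. N6-C3 rises to a double bond and C3-O4 drops to a single bond. O4 has one neighbour on the left-hand side, C3, and two on the right-hand side, C3 and Si7; N6 has three neighbours on the left-hand side and two on the right-hand side. The changed group is attached to C3 on both sides, an atom whose bonds change, and stands one atom away from N6 and O4, the two atoms that bond to Si7 on the two sides. In the isopropyl member it is joined to C3 through its central carbon, which bears two methyl groups.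

What is compared throughout is the reaction energy at B3LYP-D3(BJ)/def2-SVP in the gas phase; both reaction energies are defined alike: the difference between the reactant and the product, each at its lowest located minimum, with the left-hand side subtracted; which member has the lower, that is the more negative, reaction energy is said only for differences above 1.0 kcal/mol; reactants and products keep the structures optimised at B3LYP-D3(BJ)/def2-SVP, where their harmonic frequencies are computed as well; in the free energies the temperature is 298.15 K and each molecule is an ideal gas at 1 atm.

The hydrogen member's reaction energy in electronic energy amounts to 4.7 kcal/mol, the isopropyl member's to 3.7 kcal/mol: too close to call, the difference being 1.0 kcal/mol.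

In free energy, 4.5 kcal/mol is computed as the reaction energy of the hydrogen member, 2.3 kcal/mol as that of the isopropyl member; the isopropyl member's reaction energy is the lower of the two, by 2.2 kcal/mol.

On paper, the isopropyl member's reaction forwards and the hydrogen member's backwards add up to an exchange, whose energy is the isopropyl member's reaction energy less the hydrogen member's.

The shifts from electronic energy to free energy are -0.2 kcal/mol (the hydrogen member) and -1.4 kcal/mol (the isopropyl member); that takes the difference from -1.0 kcal/mol to -2.2 kcal/mol: a change of 1.2 kcal/mol.

For this class the count runs over 216 pairs, which draw on 160 reactions: the median shift of a reaction energy is 0.9 kcal/mol in size, the median change of a difference 0.5 kcal/mol; eight in ten differences change by 1.0 kcal/mol or less; 95 pairs can be ranked in electronic energy, and in free energy the ranking is unchanged in 66, reversed in none and lost, as too close, in 29; this pair is one of the pairs counted for the class.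

Looking ahead to the next pair of this class, take the difference as it stands in electronic energy and use that value in free energy: eight pairs out of ten stay within 1.0 kcal/mol; the lower member stays the lower in 66 of 95 pairs that can be ranked; a difference changes by 0.5 kcal/mol in the median, a reaction energy on its own shifts by 0.9 kcal/mol: more, though not twice as much; the counts compare one setting with the other and give no verdict on the harmonic treatment.

The rule, applied to this pair, misses by 1.2 kcal/mol, outside the 1.0 kcal/mol allowed; no ranking can be given in electronic energy; in free energy the isopropyl member is the lower.

How often such an estimate holds was counted on some computed cases of the class; for further cases it may hold less often.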